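`CO[C:3]1=[CH:1][CH:7]=[CH:6][C@@H:8]1[SiH3:2]>>CO[C:3]1([SiH3:2])[CH:1]=[CH:7][CH:6]=[CH:8]1`

`COc1ccc([C:3]2=[CH:1][CH:7]=[CH:6][C@@H:8]2[SiH3:2])cc1>>COc1ccc([C:3]2([SiH3:2])[CH:1]=[CH:7][CH:6]=[CH:8]2)cc1`

Each of the two reactions drawn here, read from left to right, is a [1,5]-sigmatropic shift of a silyl group around a cyclopentadiene ring.

The single change between the two structures lies on C3: the methoxy member bears a methoxy group there, its oxygen bonded directly to the ring, and the 4-methoxyphenyl member bears a 4-methoxyphenyl group, bonded to the ring through a benzene carbon, with the methoxy group at the para position of that benzene ring. Everything else is drawn alike. Each reactant has a ring of five carbons running C3, C1, C7, C6, C8, a cyclopentadiene with double bonds at C3-C1 and C7-C6. Its one saturated ring carbon, C8, carries a hydrogen and the silyl group, whose silicon is Si2. C8 is bonded to C3. In both reactions one bond forms, Si2-C3, and one breaks, Si2-C8. The changed group therefore stands on the atom that gains a bond, next to the atom that loses one. In the ring, C3-C1 drops to a single bond and C7-C6 drops to a single bond, while C8-C6 rises to a double bond and C1-C7 rises to a double bond. Each product is again a cyclopentadiene, now with C3 as its saturated ring carbon, bearing the silyl group and the changed group, and with C8 carrying one hydrogen.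

Which barrier is the lower is said only for gaps over 1.0 kcal/mol; both members' barriers are counted from the reactant at its lowest located minimum; every barrier below is computed at B3LYP-D3(BJ)/def2-SVP in the gas phase; the geometries come from B3LYP-D3(BJ)/def2-SVP for both kinds of energy, the harmonic frequencies from the same level; 298.15 K and 1 atm, ideal gas, are the conditions of the free energies.

In electronic energy, the methoxy member has a barrier of 20.9 kcal/mol and the 4-methoxyphenyl member one of 17.1 kcal/mol: the two lie 3.8 kcal/mol apart, and the 4-methoxyphenyl member has the lower barrier.

In free energy the barrier is 21.2 kcal/mol for the methoxy member and 17.2 kcal/mol for the 4-methoxyphenyl member; the gap is 4.0 kcal/mol, and the lower barrier is the 4-methoxyphenyl member's.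

The barriers move by +0.3 kcal/mol for the methoxy member and by +0.1 kcal/mol for the 4-methoxyphenyl member between electronic energy and free energy; the gap, the 4-methoxyphenyl member's barrier less the methoxy member's, goes from -3.8 kcal/mol to -4.0 kcal/mol: a move of 0.2 kcal/mol.

Across 132 counted pairs of 107 reactions in this class, a single barrier moves by a median of 0.5 kcal/mol, the gap of a pair by a median of 0.3 kcal/mol, signs left aside; eight of ten gaps stay within 0.6 kcal/mol; 98 of the pairs have a gap that is called in electronic energy: in free energy the order is kept in 93 of these, turned round in none and too close to call in 5; this pair is among those counted.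

Turning to a further pair of the class, what the gap is in electronic energy serves as the estimate in free energy, and eight of ten stay within 0.6 kcal/mol of that; a barrier by itself moves by 0.5 kcal/mol in the median, more than a gap (0.3 kcal/mol) but less than twice as far; these numbers leave aside how near the harmonic treatment comes to the truth.

This pair's gap moves by 0.2 kcal/mol, within the allowance of 0.6 kcal/mol; the pair's order holds: the 4-methoxyphenyl member has the lower barrier in electronic energy and in free energy.

How often such an estimate holds was counted on some computed cases of the class; for further cases it may hold less often.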